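How high is the barrier for this turn? I go to the drawing. `[NH:7]([c:1]1[cH:6]cc(cc1F)F)[C:5]([C:4]1c2cc(ccc2S(=O)(N([C:2]=1O)C)=O)F)=[O:8]` I see a six-membered ring holding a sulfonyl group, fused to a fluorinated benzo ring. C2 carries a hydroxyl. C4 carries the amide carbon C5, and O8 sits on C5. N7 holds H7 and, through C1, a difluorophenyl ring. The moving part is C5-N7. The step is a turn around the bond from carbon to nitrogen in an N-aryl amide. At the start H7 stands on the side of O8, and at the end C1 does. Behind both geometries and energies stands a neural network potential, OrbMol v2.

The forecaster, shown only the drawing and the motion, took the hydroxyl on C2 to hydrogen-bond to O8, holding the carbonyl toward C2 and pushing N7 toward the benzo ring. With H7 on the O8 side, the forecaster read the start as the less favoured cis-type amide, its difluorophenyl ring forced back toward C4 and out of plane, and placed it above the end form. Rotation, the forecaster reasoned, had to break donation of the nitrogen lone pair into the carbonyl. That loss seemed cheaper for three reasons: the electron-poor aryl ring already drew on the lone pair, the enol competed with nitrogen, and the strained start shed some crowding on the way up. Against these, the hydrogen bond polarised the carbonyl and strengthened the carbon-nitrogen link, and it was thought to survive, weakened, to the saddle point. The forecaster therefore placed the barrier below that of an ordinary secondary amide. With the lone pair perpendicular to the carbonyl system at the saddle point, C5-N7 was pictured as stretching to near a single bond.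

Now I open the calculation. Barriers start from the starting minimum, as gas-phase electronic energy. The path passes through a saddle point 14.9 kcal/mol above the start. A single initial conformer underlies the barrier. The forecast of 13.0 kcal/mol for the barrier turned out 1.9 kcal/mol too low. The end minus the start comes to 0.5 kcal/mol, and the two count as level. At the transition state C5-N7 comes to 1.44 Å; it is 1.36 Å at the start and 1.36 Å at the end. For the axis at the transition state the forecast came to 1.43 Å, 0.01 Å too short. The potential was fitted to ωB97M-V in def2-TZVPD. I check the torsions next. The dihedral angle O8-C5-N7-H7 reads 74° at the transition state, against about 5° at the start and about -175° at the end. The torsion angle O8-C5-N7-C1 goes from about -155° at the start to -52° in the transition structure and to about 5° at the end. I look past the axis. C5-C4 is 1.46 Å at the start, 1.43 Å at the saddle point and 1.46 Å at the end. The tilt about C4-C5, counted from flat, reads about 5° in the transition structure, against about 20° at the start and about 15° at the end. The group joined through N7-C1 turns as well. At the start the twist about N7-C1 (zero when flat) is about 35°, at the transition state about 45°, at the end about 10°. At the saddle point both groups on N7 lean toward O8, one on each face of the carbonyl plane. The total of the bond angles around N7 goes from 358° at the start to about 335° at the saddle and to 360° at the end. Only one of the two paths over the top was calculated.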